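`Fc1ccccc1[C:3]([CH:5]=[C:4]=[O:1])=[O:9].CO[C:7]#[CH:8]`

Which bonds change when this ketene meets the methoxy alkyne, and how high is the barrier?

Start with what hangs on the atoms that react. In the ketene partner, C3 is a ketone carbon. It carries O9 as its carbonyl oxygen, a phenyl ring with fluorine on the ring carbon next to the point of attachment, and C5. C5 bears one hydrogen and a double bond to C4, and C4 has a double bond to O1: C5, C4 and O1 are the ketene unit. The chain O9, C3, C5, C4 therefore leads from the ketone oxygen to the central carbon of the ketene. In the alkyne, C7 carries the methoxy group, C8 carries one hydrogen, and a triple bond joins them.

Now write the reaction out: `Fc1ccccc1[C:3]([CH:5]=[C:4]=[O:1])=[O:9].CO[C:7]#[CH:8]>>CO[c:7]1[o:9][c:3](-c2ccccc2F)[cH:5][c:4](=[O:1])[cH:8]1`.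

On the left stand two separate molecules. On the right stands one molecule with a new ring of six atoms, read round as O9, C3, C5, C4, C8, C7. The two ends of the chain are the atoms that reach the alkyne. O9-C7 forms, tying the ketone oxygen to the carbon with the methoxy group. C4-C8 forms, tying the central carbon of the ketene to the alkyne carbon with the hydrogen. Both belong to the same step. Inside the ring, O9-C3 drops to a single bond and C5-C4 drops to a single bond, while C3-C5 rises to a double bond. C7-C8, triple on the left, is a double bond on the right. As drawn, C4 keeps O1 as a ring ketone oxygen, C3 keeps the fluorinated phenyl ring and C7 keeps the methoxy group, and O9 stands between these two carbons.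

Energies are electronic, at B3LYP-D3(BJ)/def2-SVP; the barrier is counted from the complex of the two partners; each number in a solvent rests on single points at the gas-phase geometries and is set against the gas phase; 0.5 kcal/mol or less counts as about the same.

For this step the calculation finds a barrier of 10.2 kcal/mol in the gas phase.

In acetonitrile the conductor-like model raises the barrier by 0.2 kcal/mol and SMD raises it by 0.1 kcal/mol: both count as about the same as in the gas phase.

In toluene the conductor-like model raises the barrier by 0.2 kcal/mol and SMD lowers it by 0.1 kcal/mol: both count as about the same as in the gas phase.

Acetonitrile and toluene leave the barrier about where the other does, 0.0 kcal/mol apart, both in the conductor-like model.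

The charges are IAO charges.

The labelled atoms are O9, C3, C5, C4, O1, C7 and C8 as drawn: at them O9-C7 and C4-C8 form, and the bond order changes in O9-C3, C3-C5, C5-C4, C7-C8 and O1-C4.

Signs aside, the labelled atoms bear 0.11 e more charge at the transition state than at the reactant end of the path.

Of every 100 steps computed alike whose labelled atoms bear over 0.10 e more charge, signs aside, at the transition state, acetonitrile in the conductor-like model lowers the barrier in 62, leaves it about the same in 21 and raises it in 17: this step is one of the 21 with about the same barrier; in SMD acetonitrile leaves this step's barrier about the same.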